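`CC(=O)OC[C:7]1=[C:5](C(F)(F)F)[C@H:9]2CC[C@@H:1]1[C:8]2=[O:6]>>CC(=O)OC[C:7]1=[CH:1]CC[CH:9]=[C:5]1C(F)(F)F.[C-:8]#[O+:6]`

`CCOC(=O)[C:7]1=[C:5](C(F)(F)F)[C@H:9]2CC[C@@H:1]1[C:8]2=[O:6]>>CCOC(=O)[C:7]1=[CH:1]CC[CH:9]=[C:5]1C(F)(F)F.[C-:8]#[O+:6]`

As drawn, from left to right, either reaction is a cheletropic loss of carbon monoxide from a cyclic ketone to a diene.

The single change between the two structures is the group on C7: the acetoxymethyl member carries an acetoxymethyl group there, the ethoxycarbonyl member an ethoxycarbonyl group. The acetoxymethyl group is attached through its methylene carbon, which bears the ester oxygen; the ethoxycarbonyl group is attached through its carbonyl carbon. The rest of the two reactants is identical. Each reactant is a bridged bicyclic ketone with seven carbon atoms in its ring framework. The bridgehead atoms C1 and C9 are linked in three ways: through the carbonyl carbon C8, through the alkene carbons C7 and C5, and through two methylene groups. A trifluoromethyl group stands on C5. In both reactions two bonds break, C9-C8 and C1-C8, and C8 leaves with O6 as carbon monoxide, in which C8-O6 rises to a triple bond. In the ring, C9-C5 and C7-C1 each rise to a double bond, and C5-C7 drops to a single bond. The varied group therefore stands on an atom that keeps its three neighbours while two of its ring bonds change order. That atom, C7, is bonded directly to C1, one end of a breaking bond. The second product is a cyclohexadiene, whose ring has six carbon atoms and which retains the varied group and the trifluoromethyl group.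

Which barrier is the lower is said only for gaps over 1.0 kcal/mol; both kinds of energy are computed on one set of geometries, optimised at B3LYP-D3(BJ)/def2-SVP, with the harmonic frequencies from there; the level B3LYP-D3(BJ)/def2-SVP and the gas phase apply to every barrier here; the two barriers have the same kind of zero: the reactant at its lowest located minimum; 298.15 K and 1 atm, ideal gas, are the conditions of the free energies.

In electronic energy the barrier is 34.8 kcal/mol for the acetoxymethyl member and 32.0 kcal/mol for the ethoxycarbonyl member: the two lie 2.8 kcal/mol apart, and the ethoxycarbonyl member has the lower barrier.

In free energy the calculation gives 31.2 kcal/mol for the acetoxymethyl member and 29.5 kcal/mol for the ethoxycarbonyl member; between the two lies a gap of 1.7 kcal/mol, the ethoxycarbonyl member being the lower.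

Going from electronic energy to free energy, the barrier of the acetoxymethyl member moves by -3.6 kcal/mol, that of the ethoxycarbonyl member by -2.5 kcal/mol; the ethoxycarbonyl member's barrier less the acetoxymethyl member's makes a gap of -2.8 kcal/mol before the change and of -1.7 kcal/mol after, a move of 1.1 kcal/mol.

For the 320 pairs counted in this class, which 264 reactions make up, the median size of a barrier's move is 3.0 kcal/mol, that of a gap's move 0.3 kcal/mol; 0.8 kcal/mol or less is the move of eight gaps in ten; among the 131 pairs with a called gap in electronic energy the order is the same in free energy for 111, the other way round for none and too close to call for 20; this pair is one of those counted.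

Should a further pair of this class come up, the gap in electronic energy stands for the gap in free energy, give or take 0.8 kcal/mol in eight cases of ten; the barriers themselves move at least twice as far: 3.0 kcal/mol in the median against 0.3 kcal/mol; the 0.8 kcal/mol comes from the spread of the gaps' moves and says nothing of the error of the harmonic treatment.

This pair's own move of the gap, 1.1 kcal/mol, lies beyond the 0.8 kcal/mol that covers eight cases of ten; the ethoxycarbonyl member has the lower barrier in electronic energy and in free energy alike: the order holds.

How often such an estimate holds was counted on some computed cases of the class; for further cases it may hold less often.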